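`Cc1c[n:3][cH:9]o1`

Question: for the shift of H9 from C9 to N3 in `Cc1cnco1`, how high is the barrier, how long are the two changing bonds at the transition state, and where along the path does that transition state lie?

The forecaster thought at once of a hydrogen shift between two neighbouring ring atoms. The drawn structures say as much. In `Cc1c[n:3][cH:9]o1` the carbon C9 stands between the ring oxygen and N3 and carries H9. In `Cc1c[nH:3][c-:9][o+]1` the same hydrogen stands on N3, C9 is drawn with a negative formal charge and the oxygen with a positive one. C9-H9 breaks and N3-H9 forms, and the three reacting atoms make up a ring of three at the transition state. The methyl group stands on a ring carbon next to the oxygen, on the other side from C9, and no bond to it changes.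

The forecaster reasoned that such a shift should be costly in itself. It pictured a hydrogen that would be held only weakly by both heavy atoms in the tight three-atom arrangement, with the orbitals of the migrating bond expected to be poorly aligned. The forecaster argued that the product would be a carbene flanked by one nitrogen and one oxygen, and it thought that the oxygen would support the carbene centre only weakly. The forecaster concluded that the step should cost a good deal of energy overall. From that it inferred that the transition state should look like the product, with C9-H9 expected to be stretched and N3-H9 expected to be largely made. For the lengths, the forecaster expected the hydrogen to stand at roughly equal distance from both atoms, and it guessed that it would lie slightly closer to N3. Both distances should, in the forecaster's view, exceed those of normal bonds. The barrier was expected to combine the cost of the shift itself with the cost of making the product.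

Now the calculation, beginning with geometry. The hydrogen starts with C9-H9 at 1.09 Å at the reactant end of the path and ends with N3-H9 at 1.01 Å at the product end of the path. Between these, the saddle point found by the calculation has lengths of 1.26 Å for N3-H9 and 1.31 Å for C9-H9 at the transition state, and it carries a single imaginary frequency of 1611i cm-1. How the bonds stand there needs a convention: by bond order is meant the Wiberg bond order in the IAO basis, by charge the IAO charge, at B3LYP-D3(BJ)/def2-SVP. The calculation gives a bond order of 0.42 for N3-H9 at the transition state and a bond order of 0.46 for C9-H9. On how the two compare, C9-H9 and N3-H9 are about equally far along at the transition state, and on average the two forming and breaking bonds stand at 49% of their change in bond order at the transition state. The calculation also gives a synchronicity of 0.95 at the transition state, and along the path the bonds change in one stage. The charges tell where the electrons go. C9 passes from a charge of 0.15 e on C9 at the reactant end of the path to a charge of -0.04 e on C9 at the transition state. The calculation puts a charge of 0.28 e on H9 and a charge of -0.28 e on N3.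

The energies come next, and they too need a convention: energies are given in electronic energy at ωB97M-V/def2-TZVP//B3LYP-D3(BJ)/def2-SVP in the gas phase, unless something else is named, and a barrier is counted from the minimum at the reactant end of the path. For the climb the calculation gives a barrier of 71.9 kcal/mol in electronic energy above the minimum at the reactant end of the path at ωB97M-V/def2-TZVP//B3LYP-D3(BJ)/def2-SVP in the gas phase. For the whole step it gives a reaction energy of 28.4 kcal/mol in electronic energy between the minima at the two ends of the path at ωB97M-V/def2-TZVP//B3LYP-D3(BJ)/def2-SVP in the gas phase.

The guesses can now be taken one by one. On the forming bond, the blind forecast of 1.30 Å for N3-H9 at the transition state came out 0.04 Å too long, which counts as a hit. On the breaking bond, the forecast of 1.33 Å for C9-H9 came out 0.02 Å too long, which counts as a hit. On the place of the saddle point along the path, the blind forecast that the transition state would be late does not hold: this is a central transition state. On the energy, the blind forecast of 76.0 kcal/mol for the barrier in electronic energy above the minimum at the reactant end of the path at ωB97M-V/def2-TZVP//B3LYP-D3(BJ)/def2-SVP in the gas phase came out 4.1 kcal/mol too high.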